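In `C[C@@:4]1(c2ncco2)[CH2:2][C:3](=O)[O:1]1>>C[C:4](c1ncco1)=[O:1].O=[C:3]=[CH2:2]` the bonds at stake are C2-C4 and O1-C3, both of which break, and no two atoms that stand apart on the left are joined on the right. As drawn, from left to right, this step is a [2+2] cycloreversion of a beta-lactone to a ketene and a carbonyl compound.

The left side is one molecule, `C[C@@:4]1(c2ncco2)[CH2:2][C:3](=O)[O:1]1`, a cyclic ester with a four-membered ring. O1 is bonded to C3 and C4, and C2 links C3 to C4. C4 is a stereocentre as drawn: beyond O1 and C2, it carries a methyl group and an oxazole ring, attached through the ring carbon that lies between the nitrogen and the oxygen of that ring. C2 is a methylene group, and C3 is the carbonyl carbon of the ester. The right side holds two separate molecules. The ketone `C[C:4](=[O:1])c1ncco1` contains C4 and O1, and here the C4-O1 bond rises to a double bond. O1, bonded to two carbons on the left, has C4 as its sole partner on the right, and C4 is no stereocentre in this molecule. The other molecule is ketene, `[CH2:2]=[C:3]=O`, in which the C2-C3 bond rises to a double bond. C3 is doubly bonded to C2 and to its oxygen.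

The energies are electronic, in the gas phase; a reaction energy is the difference between the separate, relaxed molecules of the two sides; only the level of the energy changes: the geometries are those of B3LYP-D3(BJ)/def2-SVP. From M06-2X/def2-TZVP to ωB97M-V/def2-TZVP this step's reaction energy goes from 26.8 kcal/mol to 28.5 kcal/mol: a shift of +1.7 kcal/mol. Over 167 counted steps of this class, the median shift is +1.6 kcal/mol, with eight of ten between +1.0 kcal/mol and +2.1 kcal/mol; among those counted, this step lies inside that span. For a further step in this class, the estimate of the reaction energy at ωB97M-V/def2-TZVP is the value at M06-2X/def2-TZVP plus 1.6 kcal/mol, with a margin of 0.6 kcal/mol, as far as that span reaches from the median; that margin is on the change of level alone. For this step the rule yields 26.8 kcal/mol plus 1.6 kcal/mol, that is 28.4 kcal/mol, against 28.5 kcal/mol at ωB97M-V/def2-TZVP; 0.1 kcal/mol apart, inside the margin.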